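Start with what sits on the reacting atoms, as drawn in `C[Se@:3](=[O:9])[CH2:5][CH2:7]c1ccncc1>>C[Se:3][OH:9].c1cc([CH:7]=[CH2:5])ccn1`. The step drawn here, read from left to right, is a selenoxide syn elimination.

What do you see on the left? One molecule, `C[Se@:3](=[O:9])[CH2:5][CH2:7]c1ccncc1`. Se3 carries a methyl group, the oxygen O9 through a double bond, and the methylene carbon C5, and the drawing gives this selenium a defined configuration. Next along the chain comes C7, a second methylene carbon. What does C7 carry? Besides C5 it has two hydrogens, one of them named H7, and a pyridine ring. That ring has six atoms, one of them nitrogen, and it is joined through the ring carbon opposite that nitrogen.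

Which atoms react, then? Se3, O9, C5, C7 and H7, and you can trace them as a chain: O9 on Se3, Se3 on C5, C5 on C7, C7 on H7. O9 and H7 stand at the two ends of that chain, and the drawing has no bond between them. The methyl group and the pyridine ring belong to no bond that changes.

Now read the changes off the two sides. How many bonds break? Two: H7-C7 breaks and C5-Se3 breaks. How many form? One: H7-O9 forms. And C7-C5, a single bond on the left, rises to a double bond, while Se3-O9 drops from a double to a single bond. The left side has one molecule, the right side two.

What is new on the right? `[CH2:5]=[CH:7]c1ccncc1` has a vinyl group on the pyridine ring: C7 bears the ring and one hydrogen, and C5 is a terminal methylene. `C[Se:3][OH:9]` has a hydroxyl group on selenium: Se3 bears the methyl group and O9, and O9 bears the former H7.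

B3LYP-D3(BJ)/def2-SVP for energies, geometries and harmonic frequencies alike, an ideal gas at 298.15 K and 1 atm; in this class one molecule passes through the saddle point, and barriers count from the reactant at its lowest located minimum. From electronic to Gibbs free energy a barrier adds three changes: zero-point energy, thermal enthalpy, and entropy times minus the temperature. This reaction's barrier: 17.3 kcal/mol in electronic energy, 13.5 kcal/mol in free energy; the correction is -3.8 kcal/mol. 69 reactions of the class are counted: their median correction is -3.6 kcal/mol, and four of five run from -4.3 kcal/mol to -3.0 kcal/mol; here it lies inside that range. What to try on a further reaction of the class: take off 3.6 kcal/mol, allow a margin of 0.7 kcal/mol; at least four cases in five stayed inside that. Here: 13.7 kcal/mol with the median correction, 13.5 kcal/mol by the calculation: 0.2 kcal/mol apart, inside the margin.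

How often such an estimate holds was counted on some computed cases of the class; for further cases it may hold less often.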